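Two groups to note on `C[n:8]1[n:6][n:4][c:5](CC(F)(F)F)[n:9]1`: N8 carries a methyl group, and C5 carries a methylene group whose other neighbour is a trifluoromethyl group. The reactant is a five-membered ring of four nitrogens and one carbon. Going round from the methyl-bearing nitrogen: N8, then N6, then N4, then C5, then N9, and N9 is bonded back to N8. So N6, N4 and N9 carry no group at all, and N9 sits between the two substituted ring atoms. N4 is the other ring neighbour of C5, and N6 is the other ring neighbour of N8.

The reaction as drawn, one molecule in and two out: `C[n:8]1[n:6][n:4][c:5](CC(F)(F)F)[n:9]1>>C[N-:8][N+:9]#[C:5]CC(F)(F)F.[N:6]#[N:4]`. The ring opens at two places: C5-N4 breaks and N8-N6 breaks, and no new bond forms between atoms that were apart. The part of the ring holding N6 and N4 leaves as `[N:6]#[N:4]`, dinitrogen, with N6-N4 drawn as a triple bond. The other three ring atoms stay joined as an open chain in `C[N-:8][N+:9]#[C:5]CC(F)(F)F`. There C5-N9 is drawn as a triple bond and N9-N8 as a single bond, with a formal negative charge on N8 and a formal positive charge on N9. The two formal charges cancel, so the chain is neutral overall, like the ring it comes from.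

Where the groups end up: the methyl group stays on N8, which is now one end of the three-atom chain. The methylene group stays on C5, the other end, and the trifluoromethyl group stays on the methylene group. Read from end to end, the product runs methyl, N8, N9, C5, methylene, trifluoromethyl. No hydrogen changes place, and the bonds that tie the two groups to the ring atoms are untouched.

39 reactions that we have computed ourselves make up a card of this reaction's class: each, as drawn, a loss of dinitrogen from a 2,5-disubstituted tetrazole to a nitrile imine, each with a path that joins its two ends; all of them have an acceptor group, an alkyl group or a substituted alkyl group as their varied group. At ωB97M-V/def2-TZVP//B3LYP-D3(BJ)/def2-SVP in the gas phase, all energies are electronic; a barrier counts from the minimum at the reactant end of the path. The card's median barrier is 51.5 kcal/mol, and eight of ten of its barriers lie between 45.7 kcal/mol and 52.9 kcal/mol. The card's test on itself: each member is left out in turn and given the median of the others; the mean absolute error is 2.3 kcal/mol, and 79% of the estimates lie within two kcal/mol. Left out in its turn, this reaction is given 51.4 kcal/mol. The barrier from the calculation itself is 52.3 kcal/mol. Against the card's middle eight tenths this barrier lies inside the span. The estimate came out 0.9 kcal/mol too low, a miss smaller than the card's mean error of 2.3 kcal/mol. At the saddle point, for C5-N4 eight of ten of the card's reactions have 1.78 Å to 1.83 Å, the card estimates 1.81 Å, and the calculation gives 1.81 Å; for N8-N6 eight of ten of the card's reactions have 2.13 Å to 2.26 Å, the card estimates 2.16 Å, and the calculation gives 2.20 Å. Judged by how far the bond changes have come, the transition state is late.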